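`C[CH2:5][C:7](=O)[NH:8][CH3:4]`

One change only: C5 carries one methyl group and one hydrogen besides H5 in `C[CH2:5][C:7](=O)[NH:8][CH3:4]`, and two methyl groups besides H5 in `CNC(=O)C(C)C`. The labelled step for the methyl member is `C[CH:5](C)[C:7](=O)[NH:8][CH3:4]>>C[C:5](C)=[C:7]([O-])[NH:8][CH2+:4].[H][H]`. The varied group sits directly on C5, an atom whose bond to H5 breaks. C4 sits at the other end of the amide, and its bond to H4 breaks as well. H4 and H5 leave joined as dihydrogen. The reacting atoms form a ring of six at the transition state.

Questions for later. How does the barrier respond to the extra methyl group? Does C5-H5 look different at the saddle point? Does anything reach C4-H4 across the amide? Where does the charge on C5 go?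

Convention for the energies: the level is ωB97M-V/def2-TZVP//B3LYP-D3(BJ)/def2-SVP in the gas phase and the energies are given in electronic energy, unless something else is named; a barrier is counted from the minimum at the reactant end of the path. On the barrier, going from the hydrogen member to the methyl member raises the barrier in electronic energy above the minimum at the reactant end of the path at ωB97M-V/def2-TZVP//B3LYP-D3(BJ)/def2-SVP in the gas phase by 1.9 kcal/mol, from 97.7 kcal/mol to 99.6 kcal/mol.

Now the geometry, starting at the substituted carbon. For the bond being broken there, C5-H5 at the transition state of the hydrogen member, 1.78 Å, and that bond at the transition state of the methyl member, 1.78 Å, are about the same. Next the remote bond to hydrogen, where C4-H4 at the transition state of the hydrogen member, 1.84 Å, and that bond at the transition state of the methyl member, 1.84 Å, are about the same. For the new bond between the two hydrogens, H5-H4 at the transition state of the hydrogen member, 0.90 Å, and H4-H5 at the transition state of the methyl member, 0.90 Å, are about the same.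

Within each member I also want the two breaking bonds side by side. In the methyl case, C4-H4 at the transition state of the methyl member, 1.84 Å, is longer than C5-H5, 1.78 Å. Before any word on progress or charge: the charges are IAO charges and the bond orders are of Wiberg's kind, in the IAO basis, at B3LYP-D3(BJ)/def2-SVP. By progress, C5-H5 and C4-H4 are about equally far along at the transition state of the methyl member, and at the transition state of the hydrogen member, C5-H5 and C4-H4 are about equally far along. As for the position on the path, the transition state is late in both members.

Charges, again starting at the carbon that bears the change. At that atom, the charge on C5 at the transition state of the methyl member, -0.09 e, is more positive than that at the transition state of the hydrogen member, -0.26 e. For the hydrogen it gives up, the charge on H5 at the transition state of the hydrogen member, 0.04 e, and that at the transition state of the methyl member, 0.03 e, are about the same. Across the ring, the charge on C4 at the transition state of the hydrogen member, -0.14 e, and that at the transition state of the methyl member, -0.15 e, are about the same, and the charge on H4 at the transition state of the hydrogen member, -0.07 e, and that at the transition state of the methyl member, -0.07 e, are about the same.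

Where does the step end? Each product is drawn with a cationic methylene end at C4 and an oxide on the carbon next to C5. Computed end to end, the reaction energy in electronic energy between the minima at the two ends of the path at ωB97M-V/def2-TZVP//B3LYP-D3(BJ)/def2-SVP in the gas phase for the hydrogen member, 77.0 kcal/mol, is lower than that for the methyl member, 79.4 kcal/mol.

One more pair of barriers to keep on file. The hydrogen member has a barrier for the hydrogen member of 90.5 kcal/mol in electronic energy above the minimum at the reactant end of the path at B3LYP-D3(BJ)/def2-SVP in the gas phase. The methyl member has a barrier for the methyl member of 90.9 kcal/mol in electronic energy above the minimum at the reactant end of the path at B3LYP-D3(BJ)/def2-SVP in the gas phase.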